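A: Start with the ring as drawn, `C[c:1]1[cH:8]nn[nH:7]1`. It has five members: two carbons, C1 and C8, and three nitrogens. C1 carries the methyl group and is bonded to N7, the nitrogen that bears a hydrogen. C8 carries H8 and is bonded to a ring nitrogen on its other side.

B: And the product?

A: `C[C@H:1]1[C:8]#[N+][N-][NH:7]1`. The former H8 now sits on C1, which has four single bonds: to the methyl group, the former H8, C8 and N7. C8 keeps two neighbours and is drawn with a triple bond to a positively charged nitrogen, next to a negatively charged one. C1-H8 forms, C8-H8 breaks. The reacting atoms C1, C8 and H8 make a ring of three atoms at the transition state.

B: What would one expect from the drawings alone?

A: The forecaster reasoned that the product should stand very high above the reactant, since the ring would give up its cyclic conjugation and would have to hold a bent triple bond. It reasoned that a transition state on such a climb should look like the product. The forecaster pictured a tight three-centre shift of the hydrogen, so it expected a single event with no intermediate. It thought that C8-H8 would have to stretch before H8 could bond to C1. From the cost of the product and the cost of the shift itself, it expected a very high barrier.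

B: Then let us walk the path. Conventions, please.

A: For the energies, barriers are counted from the minimum at the reactant end of the path; unless something else is named they are given in electronic energy, in the gas phase, at B3LYP-D3(BJ)/def2-SVP. For the bonding, the bond orders are of Wiberg's kind, in the IAO basis and the charges are IAO charges.

B: Where does H8 stand near the reactant end of the stretch?

A: Look at its two distances to carbon: 6% into the stretch of the path in which the bonds change, the electronic energy at B3LYP-D3(BJ)/def2-SVP in the gas phase stands at 56.3 kcal/mol above the minimum at the reactant end of the path; C1-H8 is 1.72 Å long (bond order 0.06), C8-H8 is 1.15 Å long (0.87).

B: Next I want the top of the path. Where is it?

A: The calculation finds that the transition state lies at 51% of the stretch of the path in which the bonds change. At that place, C8-H8 and C1-H8 are about equally far along at the transition state.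

B: How high is it?

A: The calculation gives a barrier of 88.2 kcal/mol in electronic energy above the minimum at the reactant end of the path at B3LYP-D3(BJ)/def2-SVP in the gas phase. Beside it stands a barrier of 84.0 kcal/mol in electronic energy above the minimum at the reactant end of the path at ωB97M-V/def2-TZVP//B3LYP-D3(BJ)/def2-SVP in the gas phase.

B: And the estimate?

A: On the height, the blind forecast of 90.0 kcal/mol for the barrier in electronic energy above the minimum at the reactant end of the path at B3LYP-D3(BJ)/def2-SVP in the gas phase came out 1.8 kcal/mol too high, which counts as a hit.

B: Now the product end. What do the same two distances and the energy look like there?

A: Look again at H8 between its two carbons: 96% into the stretch of the path in which the bonds change, the electronic energy at B3LYP-D3(BJ)/def2-SVP in the gas phase stands at 85.8 kcal/mol above the minimum at the reactant end of the path; C1-H8 is 1.12 Å long (bond order 0.82), C8-H8 is 1.89 Å long (0.07).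

B: How is the position of the transition state judged?

A: On that, the blind forecast that the transition state would be late holds: judged by how far the bond changes have come, the transition state is late.

B: Does the path show any resting place between the ends?

A: On its shape, the forecast that the path would run in one stage holds: the path runs in one stage.

B: That leaves the two bonds to H8. Where does each pass its midpoint of change?

A: The calculation finds that C8-H8 reaches half of its change at 36% of the stretch of the path in which the bonds change, and that C1-H8 reaches half of its change at 39% of that stretch.

B: And the sequence?

A: On the sequence, the blind forecast that C8-H8 would change before C1-H8 along the path stays open: the calculation does not settle it.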